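`CC(=O)O[C:5]1=[C:4](C)[CH2:9][S:1](=O)(=O)[CH2:7]1`

The bonds C9-S1 and C7-S1 have to be broken and the double bonds C9-C4 and C5-C7 have to be made in the reaction `CC(=O)O[C:5]1=[C:4](C)[CH2:9][S:1](=O)(=O)[CH2:7]1>>CC(=O)O[C:5]([C:4](C)=[CH2:9])=[CH2:7].O=[S:1]=O`. The step drawn here, read from left to right, is a cheletropic loss of sulfur dioxide from a 3-sulfolene to a diene. The reactant `CC(=O)O[C:5]1=[C:4](C)[CH2:9][S:1](=O)(=O)[CH2:7]1` contains a five-membered ring of four carbons and one sulfur, running S1, C9, C4, C5, C7 and back to S1. S1 carries two oxo oxygens and is bonded to the methylene carbons C9 and C7, each of which holds two hydrogens. C4 and C5 are the two carbons of the ring's double bond: C4 bears a methyl group, and C5 bears an acetyloxy group through its ester oxygen. The C4-C5 bond drops to a single bond, and it links the two new double bonds. The organic product `[CH2:9]=[C:4](C)[C:5](=[CH2:7])OC(C)=O` is an open chain of four carbons with a methylene carbon at each end, C9 at one and C7 at the other. The second product, `O=[S:1]=O`, holds S1 with its two oxygens and has no bond to carbon. The geometries are those optimised in the gas phase, and a solvent model enters by single-point energies on them; each barrier stands above the reactant at its lowest located minimum; the barriers told here are electronic energies, all at B3LYP-D3(BJ)/def2-SVP. This step's barrier is 21.3 kcal/mol in the gas phase and 21.9 kcal/mol in a conductor-like polarizable continuum model of toluene: a change of +0.6 kcal/mol. Looking at all 494 counted steps of this class, the barrier shifts by a median of +0.7 kcal/mol, in eight of ten steps by +0.1 kcal/mol to +1.2 kcal/mol; this step, itself counted, lies within that span. If a further step of this class is in question, the barrier in the gas phase plus 0.7 kcal/mol serves as the estimate of the one in the conductor-like model of toluene; the margin that goes with the estimate is 0.6 kcal/mol, the farthest that the span runs from its median; the margin speaks of the shift alone and leaves open whether the continuum model is right; the margin of this class is larger than half of its median shift (0.6 kcal/mol against 0.7 kcal/mol): in eight of ten counted steps the barrier shifts the same way, by +0.1 kcal/mol at one end and +1.2 kcal/mol at the other. Taking this step as the case, 21.3 kcal/mol plus 0.7 kcal/mol is 22.0 kcal/mol; the calculation in the conductor-like model of toluene gives 21.9 kcal/mol; the gap, 0.1 kcal/mol, lies inside the margin; had nothing been added, 0.6 kcal/mol would lie between the two. With the geometries unchanged, a better level, ωB97M-V/def2-TZVP, gives this step a gas-phase barrier of 35.3 kcal/mol.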